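`Cc1cccc([C:6]#[N+:3][S-:5])c1.CO[CH:4]=[CH2:7]>>CO[C@@H:4]1[S:5][N:3]=[C:6](c2cccc(C)c2)[CH2:7]1`

`O=Cc1cccc([C:6]#[N+:3][S-:5])c1.CO[CH:4]=[CH2:7]>>CO[C@@H:4]1[S:5][N:3]=[C:6](c2cccc(C=O)c2)[CH2:7]1`

Read from left to right, both reactions drawn here are of one class: each is a 1,3-dipolar cycloaddition of a nitrile sulfide to an alkene.

One group is swapped between the two drawings: the methyl member has a methyl group on the benzene ring of the nitrile sulfide, and the formyl member has a formyl group at that same ring position. That group stands meta to the ring carbon that carries C6. It sits on no reacting atom and on no neighbour of one: two ring bonds separate its ring carbon from the ring carbon attached to C6. Everything else in the drawings is shared. Each nitrile sulfide is a chain of three atoms, C6, N3 and S5, with the positive charge drawn on N3 and the negative charge on S5, and C6 carries the aryl ring. The partner in both reactions is methyl vinyl ether: C4 carries the methoxy group, and C7 is the methylene end of the alkene. Two bonds form, C6-C7 and S5-C4. C7-C4 drops to a single bond. C6-N3 is drawn triple in the nitrile sulfide and double in the product. Sulfur and nitrogen stay bonded to each other, and no atom leaves. Each product is a five-membered ring of C4, S5, N3, C6 and C7, with the methoxy group on C4 and the aryl ring on C6, and that aryl ring still carries its methyl or formyl group.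

No lower barrier is named where the two lie within 1.0 kcal/mol; all barriers here are electronic energies from one level, B3LYP-D3(BJ)/def2-SVP; either member's barrier starts from the separated molecules; each structure is the one optimised in the gas phase, and the solvent model is laid on it by a single point.

For the methyl member the barrier in the gas phase is 4.0 kcal/mol, for the formyl member it is 2.9 kcal/mol; the gap is 1.1 kcal/mol, and the lower barrier is the formyl member's.

The methyl member's barrier stands at 5.8 kcal/mol and the formyl member's at 4.7 kcal/mol in a conductor-like polarizable continuum model of acetonitrile: the formyl member has the lower one, by 1.1 kcal/mol.

The change from the gas phase to the conductor-like model of acetonitrile moves the methyl member's barrier by +1.8 kcal/mol and the formyl member's by +1.8 kcal/mol: taken as the formyl member's barrier less the methyl member's, the gap is -1.1 kcal/mol before the change and after, no move to the tenth.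

Over 522 counted pairs, made of 364 reactions of this class, by size, the median move is 2.9 kcal/mol for a barrier and 0.6 kcal/mol for a gap, and eight gaps of ten move by 1.2 kcal/mol or less; where the gap is called in the gas phase, in 284 pairs, the order holds in the conductor-like model of acetonitrile in 235, turns in 1 and is too close to call in 48; this pair is one of those counted.

If a further pair of this class is in question, what the gap is in the gas phase serves as the estimate in the conductor-like model of acetonitrile, and 1.2 kcal/mol is what eight of ten keep within; the barriers themselves move at least twice as far: 2.9 kcal/mol in the median against 0.6 kcal/mol; what is counted is how the change of medium carries through a pair, not the error of the continuum model.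

This pair's own move of the gap, 0.0 kcal/mol, lies within the 1.2 kcal/mol of eight in ten; and the order stands: the lower barrier is the formyl member's in the gas phase and in the conductor-like model of acetonitrile.

How often such an estimate holds was counted on some computed cases of the class; for further cases it may hold less often.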